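`COCC1([S@@H+:4][Si-:2](C)C)CC1`

The silicon atom Si2 carries two methyl groups and a formal negative charge. The sulfur atom S4 next to it carries a formal positive charge, the hydrogen H4 and a carbon of a cyclopropane ring, and that ring carbon also bears a methoxymethyl group. Si2 and S4 are directly bonded, so the hydrogen has to pass from one atom to its immediate neighbour. The reaction as drawn is `COCC1([S@@H+:4][Si-:2](C)C)CC1>>COCC1([S:4][SiH:2](C)C)CC1`. As drawn, from left to right, this step is a shift of a hydrogen from sulfur to silicon in the Lewis adduct of a silylene with a single thiol molecule, the second half of the insertion into the S-H bond, computed in the gas phase.

Read from the two structures, Si2-H4 forms and S4-H4 breaks. Both formal charges are gone in the product, where Si2 holds two methyl groups, the former H4 and S4, and where S4 holds Si2 and the ring carbon. The ring and the methoxymethyl group are drawn unchanged. The drawing leaves several questions open. How long are the two reacting bonds at the transition state, and how far has each come? What happens to the charges on the atoms involved? How high is the barrier, and where does the step end?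

The two ends of the path carry S4-H4 at 1.36 Å at the reactant end of the path and Si2-H4 at 1.49 Å at the product end of the path. The transition state in the calculation has a single imaginary frequency of 718i cm-1, and its geometry shows Si2-H4 at 1.69 Å and S4-H4 at 1.61 Å at the transition state. What moves in that mode? Si2-H4 makes up 37% of the stretching of the two forming and breaking bonds in the imaginary mode, and S4-H4 makes up 63% of the stretching of the two forming and breaking bonds in the imaginary mode.

The bond orders are of Wiberg's kind, in the IAO basis and the charges are IAO charges, at B3LYP-D3(BJ)/def2-SVP. The transition state carries Si2-H4 with a bond order of 0.50 at the transition state and S4-H4 with a bond order of 0.45. Which of the two bonds has come further? Si2-H4 has covered 56% of the way to its product bond order, and S4-H4 has covered 55% of the way to its product bond order. At the transition state, Si2-H4 and S4-H4 are about equally far along. The calculation assigns the structure a synchronicity of 0.99 at the transition state. This is a central transition state, and the path has a single stage. The bond between the two heavy atoms is drawn single on both sides, and here the computed structure has Si2-S4 with a bond order of 0.64 at the transition state.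

Which atoms change their charge on the way to this point? The path opens with Si2 with a charge of 0.28 e at the reactant end of the path, S4 with a charge of 0.17 e and H4 with a charge of 0.10 e. The computed transition state then has Si2 with a charge of 0.53 e at the transition state, S4 with a charge of -0.08 e and H4 with a charge of 0.05 e.

That leaves the energies of the step. Energies are given in electronic energy at ωB97M-V/def2-TZVP//B3LYP-D3(BJ)/def2-SVP in the gas phase and a barrier is counted from the reactant at its lowest located minimum, unless something else is named. The step has a 13.8 kcal/mol barrier at ωB97M-V/def2-TZVP//B3LYP-D3(BJ)/def2-SVP in the gas phase, in electronic energy, above the reactant at its lowest located minimum. Its end point comes with a reaction energy of -57.6 kcal/mol at ωB97M-V/def2-TZVP//B3LYP-D3(BJ)/def2-SVP in the gas phase, in electronic energy, between the reactant and the product, each at its lowest located minimum.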